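`C[C:2](=O)[O:4]/[CH:9]=[CH:1]\[CH:8]=[N:5]\c1ccc([N+](=O)[O-])cc1`

What does this step change among its atoms and bonds, and what does it say for a further step of its class? An acetyl group sits on O4 and a para-nitrophenyl group sits on N5 in the reaction as drawn, `C[C:2](=O)[O:4]/[CH:9]=[CH:1]\[CH:8]=[N:5]\c1ccc([N+](=O)[O-])cc1>>C[C:2](=O)[N:5](c1ccc([N+](=O)[O-])cc1)/[CH:8]=[CH:1]\[CH:9]=[O:4]`. The step drawn here, read from left to right, is a 1,5-shift of an acyl group from oxygen to nitrogen.

The left-hand molecule is an enol acetate and an imine in one chain. O4 is the ester oxygen, joined to C9 and to the acetyl carbon C2, which also carries a methyl group and a carbonyl oxygen. C9 carries one hydrogen and is double-bonded to C1, which also carries one hydrogen and is joined to C8. C8 carries one hydrogen too and is double-bonded to N5, the nitrogen that bears the aryl ring. O4 and C8 stand cis across the double bond between C9 and C1. The right-hand molecule is an amide and an aldehyde. N5 has three partners there: C2, C8 and the aryl ring. C9 ends the chain as the aldehyde carbon, with O4 as its carbonyl oxygen. N5 and C9 stand cis across the double bond between C8 and C1. One bond is new, N5-C2, and one is gone, O4-C2: C2 passes from O4 to N5. Along the chain, C9-O4 rises to a double bond, C1-C9 drops to a single bond, C8-C1 rises to a double bond and N5-C8 drops to a single bond.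

One set of geometries, optimised at B3LYP-D3(BJ)/def2-SVP, serves both levels; electronic energies in the gas phase are used throughout; a reaction energy is the difference between the reactant and the product, each at its lowest located minimum. This step's reaction energy is -2.4 kcal/mol at B3LYP-D3(BJ)/def2-SVP and -0.4 kcal/mol at ωB97M-V/def2-TZVP: a shift of +2.0 kcal/mol. Over 156 counted steps of this class, the median shift is +2.6 kcal/mol and eight of ten fall between +0.7 kcal/mol and +3.4 kcal/mol; among those counted, this step lies inside that span. With a further step of this class in hand, its reaction energy at B3LYP-D3(BJ)/def2-SVP plus 2.6 kcal/mol stands for the one at ωB97M-V/def2-TZVP, usually to within 1.9 kcal/mol, that span's farthest reach from its median; it is the shift's spread that the margin measures: how near either level comes to the true value is another matter. On this step: -2.4 kcal/mol plus 2.6 kcal/mol gives 0.2 kcal/mol; at ωB97M-V/def2-TZVP the calculation gives -0.4 kcal/mol, a gap of 0.6 kcal/mol, inside the margin.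

How often such an estimate holds was counted on some computed cases of the class; for further cases it may hold less often.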